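A: In `CC[C:3](=[O:7])[C@:2]([O-:5])([O:4]C)[CH:8]1CCC1>>CC[C@@:3]([O-:7])([C:2](=[O:5])[O:4]C)[CH:8]1CCC1` the bond C8-C3 has to form and the bond C2-C8 has to break. The step drawn here, read from left to right, is a 1,2-shift of a carbon group in the alkoxide adduct of an aliphatic 1,2-diketone, the migration step of the benzilic ester rearrangement.

B: What stands on those atoms in the reactant?

A: C2 carries the alkoxide oxygen O5, the methoxy oxygen O4, the ring carbon C8 and the neighbouring carbon C3. C3 is the ketone carbon, with O7 double-bonded to it and an ethyl group attached. The ring has four carbons in both structures.

B: And on the right of the arrow?

A: C3 now holds O7 as the alkoxide oxygen, the ethyl group, C8 and C2. C2 has become the carbon of a methyl ester, with O5 and O4 on it. The methoxy group stays on C2 and the ethyl group stays on C3 across the arrow.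

B: So C8 is the atom to watch: it is bonded to C2 on the left and to C3 on the right, and it keeps its ring on both sides. What of the carbon-oxygen bonds, and how do you count bonds at all?

A: Bond orders are Wiberg bond orders in the IAO basis and charges are IAO charges. As drawn, O5-C2 rises to a double bond and C3-O7 drops to a single bond.

B: The energies need a convention too.

A: The setting, unless another is named: electronic energy, B3LYP-D3(BJ)/ma-def2-SVP (with p functions on hydrogen), a conductor-like polarizable continuum model of water, with a barrier measured from the minimum at the reactant end of the path; the geometries were optimised in that medium too.

B: Then put C8 between its two partners, C2 and C3. Where does it stand?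

A: Take its distances to both carbons: at 3% of the stretch of the path in which the bonds change, the electronic energy at B3LYP-D3(BJ)/ma-def2-SVP (with p functions on hydrogen) in a conductor-like polarizable continuum model of water is 7.6 kcal/mol above the minimum at the reactant end of the path, with C8-C3 at 2.34 Å (bond order 0.04), C2-C8 at 1.60 Å (0.87).

B: Where does the transition state lie?

A: 46% of the stretch of the path in which the bonds change lies before the transition state.

B: How far have the two bonds moved at that point?

A: At the transition state the two forming and breaking bonds stand, on average, at 46% of their change in bond order; under 40% counts as early and over 60% as late, so it is central; the per cent of the stretch measures something else, the place on the way.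

B: And how high is it?

A: The calculation puts the climb at a 21.4 kcal/mol barrier in electronic energy above the minimum at the reactant end of the path at B3LYP-D3(BJ)/ma-def2-SVP (with p functions on hydrogen) in a conductor-like polarizable continuum model of water. Beside it stands a 24.9 kcal/mol barrier in electronic energy above the minimum at the reactant end of the path at ωB97M-V/def2-TZVP//B3LYP-D3(BJ)/ma-def2-SVP (with p functions on hydrogen) in a conductor-like polarizable continuum model of water.

B: Do C8-C3 and C2-C8 change together or one after the other?

A: Along the path C2-C8 changes before C8-C3. C2-C8 reaches half of its change at 39% of the stretch of the path in which the bonds change, while C8-C3 reaches half of its change at 61% of that stretch.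

B: Back to C8 and its two partners, beyond the transition state.

A: At 74% of the stretch of the path in which the bonds change, the electronic energy at B3LYP-D3(BJ)/ma-def2-SVP (with p functions on hydrogen) in a conductor-like polarizable continuum model of water is 14.4 kcal/mol above the minimum at the reactant end of the path, with C8-C3 at 1.94 Å (bond order 0.62), C2-C8 at 2.32 Å (0.11). The path goes on beyond the point at 74% of that stretch: the energy there is still 19.5 kcal/mol above the minimum at the product end of the path. The calculation gives a reaction energy of -5.1 kcal/mol in electronic energy between the minima at the two ends of the path at B3LYP-D3(BJ)/ma-def2-SVP (with p functions on hydrogen) in a conductor-like polarizable continuum model of water.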